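`C[Si](C)(C)[C@H:2]1[CH:4]=[CH:6][O:1]1>>C[Si](C)(C)/[CH:2]=[CH:4]/[CH:6]=[O:1]`

`c1cc([C@H:2]2[CH:4]=[CH:6][O:1]2)ccn1>>c1cc(/[CH:2]=[CH:4]/[CH:6]=[O:1])ccn1`

Taken from left to right as drawn, the one reaction is a four-electron ring opening of a 2H-oxete and so is the other.

The single change between the two reactions is the group on C2: a trimethylsilyl group in the trimethylsilyl member, a pyridine ring in the 4-pyridyl member. On the left-hand side of each reaction stands a four-membered ring of one oxygen and three carbons, with one carbon-carbon double bond in it. That ring runs from O1 through C2, C4 and C6 and back to O1, with the double bond between C4 and C6. On the right-hand side of each stands an open-chain aldehyde, with C6 as the carbonyl carbon and a new carbon-carbon double bond between C2 and C4. In both reactions O1-C2 breaks and the ring is gone. O1-C6 rises to a double bond, C4-C2 rises to a double bond, and C6-C4 drops to a single bond. The changed group therefore stands on an atom whose bonds change, on both sides: on the ring carbon bonded to O1 on the left, and on the end of the chain opposite the carbonyl group on the right. Silicon is bonded directly to C2; the pyridine nitrogen lies across the ring from the carbon bonded to C2.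

One definition serves both members: right-hand side less left-hand side, taken between the reactant and the product, each at its lowest located minimum; which member has the lower, that is the more negative, reaction energy is said only for differences above 1.0 kcal/mol; structures are not part of the comparison: reactants and products are those optimised at B3LYP-D3(BJ)/def2-SVP for both levels; only the level changes; the reaction energies stay electronic and in the gas phase.

At B3LYP-D3(BJ)/def2-SVP, -30.5 kcal/mol is computed as the reaction energy of the trimethylsilyl member, -33.0 kcal/mol as that of the 4-pyridyl member; the difference comes to 2.5 kcal/mol, and the lower value belongs to the 4-pyridyl member.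

The reaction energies at B3LYP-D3(BJ)/def2-TZVP are -32.6 kcal/mol (the trimethylsilyl member) and -34.5 kcal/mol (the 4-pyridyl member), so that the 4-pyridyl member lies 1.9 kcal/mol lower.

Run the 4-pyridyl member's reaction forwards and the trimethylsilyl member's backwards, on paper: the energy of that exchange is the 4-pyridyl member's reaction energy less the trimethylsilyl member's.

On going from B3LYP-D3(BJ)/def2-SVP to B3LYP-D3(BJ)/def2-TZVP the reaction energy of the trimethylsilyl member shifts by -2.1 kcal/mol, the one of the 4-pyridyl member by -1.5 kcal/mol; the difference was -2.5 kcal/mol and becomes -1.9 kcal/mol: a change of 0.6 kcal/mol.

In this class, where 368 pairs of 264 reactions are counted, one reaction energy shifts by 0.9 kcal/mol and a pair's difference by 0.6 kcal/mol (median sizes); in eight pairs out of ten the difference changes by 1.2 kcal/mol at most; a lower member is named at B3LYP-D3(BJ)/def2-SVP in 303 pairs; at B3LYP-D3(BJ)/def2-TZVP that member stays lower in 286, gives way in none, and the call is too close in 17; this pair was itself counted.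

For one more pair from the class, carry the difference at B3LYP-D3(BJ)/def2-SVP over unchanged; eight times out of ten the difference at B3LYP-D3(BJ)/def2-TZVP lies within 1.2 kcal/mol of that; of the 303 ranked pairs the ranking survives in 286; one reaction energy alone shifts by 0.9 kcal/mol in the median, more than the 0.6 kcal/mol of a difference but short of double; what is measured is the change of level, not the error of either level.

In this pair the difference changes by 0.6 kcal/mol, within the rule's 1.2 kcal/mol; the 4-pyridyl member stays the lower member, at B3LYP-D3(BJ)/def2-SVP and at B3LYP-D3(BJ)/def2-TZVP.

How often such an estimate holds was counted on some computed cases of the class; for further cases it may hold less often.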